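Which groups sit on the reacting atoms of `O=[C:1]=[CH:2]Br.C1[CH:3]=[CH:8]1>>O=[C:1]1[C@H:2](Br)[C@H:8]2C[C@@H:3]12`?

The step drawn here, read from left to right, is a [2+2] cycloaddition of a ketene with an alkene to a cyclobutanone.

What does the ketene carry? Its central carbon, C1, holds a doubly bonded oxygen on one side and a double bond to C2 on the other, and bears nothing else. C2, the outer carbon of the ketene, bears one hydrogen and one bromine. The molecule is bromoketene, and its bromine stands directly on a reacting atom.

And the alkene? The second molecule is cyclopropene, a three-membered ring of carbon atoms. Its double bond joins C3 and C8, and each of these two atoms bears one hydrogen. The third ring atom is a methylene carbon, bonded to both C3 and C8. It carries no label, and none of its bonds change. As drawn, C3 and C8 bear the same groups.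

Which bonds change? Two bonds form, and both join the two molecules. C2-C8 forms, linking the carbon that bears the bromine to one alkene carbon. C1-C3 forms, linking the central ketene carbon to the other alkene carbon. C2-C1 drops to a single bond. C3-C8 drops to a single bond. The carbon-oxygen double bond stays as drawn.

What is new in the product? It holds a new four-membered ring, which shares one bond with the three-membered ring. Going round the new ring, one meets C1, C2, C8 and C3, and the shared bond is C3-C8. C1 is now a ketone carbon between C2 and C3. C2 bears hydrogen and bromine and is a stereocentre, as are C3 and C8, which each bear one hydrogen and the methylene carbon.

In this class two molecules meet at the saddle point; level, geometries and harmonic frequencies: B3LYP-D3(BJ)/def2-SVP; ideal gases, 298.15 K, 1 atm each; barriers count from the separated molecules. The Gibbs free energy of activation is the electronic barrier plus the changes in zero-point energy and thermal enthalpy, plus the entropy term, which is minus the temperature times the change in entropy. The barrier goes from 10.5 kcal/mol in electronic energy to 23.4 kcal/mol in free energy: by +12.9 kcal/mol. By itself the entropy term is +12.3 kcal/mol: two molecules that moved freely are one unit at the saddle point, and that motion is now vibration. Four in five of 86 counted reactions of the class show a correction from +12.9 kcal/mol to +14.9 kcal/mol, median +14.1 kcal/mol; here it lies at the lower end of that range. Among these reactions a correction of +14.1 kcal/mol brought the electronic barrier to the one in free energy, within a margin of 1.2 kcal/mol, in at least four cases in five. Here: 24.6 kcal/mol by the sum, 23.4 kcal/mol by the calculation: 1.2 kcal/mol apart, inside the margin.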